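`C[C:9]1(C)[C:2](=O)[CH:4]=[C:3]1c1ccccn1`

Before anything else, I look at what hangs on the ring. C9 carries two methyl groups, C2 carries the carbonyl oxygen, C3 carries a pyridine ring joined through the carbon next to its nitrogen, and C4 carries one hydrogen. The step to read is `C[C:9]1(C)[C:2](=O)[CH:4]=[C:3]1c1ccccn1>>C[C:9](C)=[C:3](c1ccccn1)[CH:4]=[C:2]=O`. The step drawn here, read from left to right, is an electrocyclic ring opening of a cyclobutenone to a vinylketene.

The reactant is a four-membered ring, and the drawing asks for one break: C2-C9 breaks. The oxygen stays on C2 throughout. Around that break, C3-C9 rises to a double bond, C4-C3 drops to a single bond and C2-C4 rises to a double bond. That leaves me with a few plain questions. How long is C2-C9 at the top of the pass? How far has it gone by then, and where do its neighbours stand? Does charge pile up on either of the two carbons that part? How high is the pass, and where does the step end?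

By bond order is meant the Wiberg bond order in the IAO basis, by charge the IAO charge, at B3LYP-D3(BJ)/def2-SVP. In the optimised reactant the ring has C2-C9 at 1.57 Å at the reactant end of the path, and the saddle point has C2-C9 at 2.11 Å at the transition state. How far along is that bond? C2-C9 has covered 59% of the way to its product bond order, with a C2-C9 bond order of 0.39. Next to it, the carbon chain carries a C2-C4 bond order of 1.37, a C3-C9 bond order of 1.27 and a C4-C3 bond order of 1.33. Where does this point lie between the two ends? The saddle point is central, and the path runs in one stage.

Now the charge on the two parting carbons. The carbonyl end shows a charge of 0.37 e on C2 at the reactant end of the path and a charge of 0.38 e on C2 at the transition state. The end with the two methyl groups shows a charge of 0.01 e on C9 at the reactant end of the path and a charge of -0.01 e on C9 at the transition state.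

That leaves the energy, which is what decides my plans for this compound. What follows is enthalpy at ωB97M-V/def2-TZVP on geometries from B3LYP-D3(BJ)/def2-SVP in the gas phase wherever nothing else is named, with each barrier counted from the minimum at the reactant end of the path. In the calculation, level after level on the same structures (the saddle point and the minima on both sides, from B3LYP-D3(BJ)/def2-SVP), the barrier in enthalpy above the minimum at the reactant end of the path in the gas phase reads 27.1 kcal/mol at B3LYP-D3(BJ)/def2-SVP, 27.1 kcal/mol at B3LYP-D3(BJ)/6-31G(d), 29.7 kcal/mol at PBE0-D3(BJ)/def2-SVP, 31.7 kcal/mol at ωB97X-D/6-311+G(d,p) and 30.5 kcal/mol at ωB97M-V/def2-TZVP. What does a solvent around the molecule do? With acetonitrile modelled as a continuum, the barrier, counted from the reactant at its lowest located minimum, rises by 1.7 kcal/mol on the way from the gas phase into the SMD (solvation model based on density) continuum model of acetonitrile, at B3LYP-D3(BJ)/def2-SVP, in electronic energy. The step closes with a reaction energy between the minima at the two ends of the path, in enthalpy at ωB97M-V/def2-TZVP//B3LYP-D3(BJ)/def2-SVP in the gas phase that comes to 3.3 kcal/mol.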